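How high is the barrier of this step, and how much does that number depend on the level of theory?

Start with the ring of the reacting atoms at the saddle point of this reaction, `CC(=O)N[c:8]1o[cH:5][cH:1][cH:4]1.C[C:9](C(=O)C(F)(F)F)=[CH2:7]>>CC(=O)N[C@:8]12O[C@H:5]([CH:1]=[CH:4]1)[C@@:9](C)(C(=O)C(F)(F)F)[CH2:7]2`: six atoms, in the sequence C8, C4, C1, C5, C9 and C7. Let us read those atoms off the structures. C8 and C5 are the two carbons beside the oxygen of the five-membered ring, and C8 carries the acetylamino group. In the partner, C7 is the methylene end of the double bond, and C9 carries a methyl group and the trifluoroacetyl group. Two bonds form: C8-C7 joins C8 to the methylene end, and C5-C9 joins the other carbon beside the oxygen to C9. Inside the five-membered ring, C8-C4 and C1-C5 each drop to a single bond, and C4-C1 rises to a double bond. In the partner, C7-C9 drops to a single bond. The oxygen stays bonded to both C8 and C5, so in the product it forms a bridge across the new ring.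

As drawn, from left to right, this step is a Diels-Alder reaction.

The saddle point in the calculation has the exo shape, with the trifluoroacetyl group as its reference group. The saddle point and the minima on both sides were optimised at B3LYP-D3(BJ)/def2-SVP, and every other level here is a single point on those geometries. That leaves two open questions. How high is the barrier at each level? And what does each change of level do to it?

Unless something else is named, an energy here is an electronic energy at B3LYP-D3(BJ)/def2-SVP in the gas phase and a barrier is counted from the separated molecules.

Take the changes of level in turn, beginning with two levels that differ from each other in basis set alone. In the calculation, going from B3LYP-D3(BJ)/def2-SVP to M06-2X/6-311+G(d,p)//B3LYP-D3(BJ)/def2-SVP, in electronic energy in the gas phase, raises the barrier, counted from the separated molecules, by 2.7 kcal/mol. For the second of the pair, going from B3LYP-D3(BJ)/def2-SVP to M06-2X/def2-TZVP//B3LYP-D3(BJ)/def2-SVP, in electronic energy in the gas phase, raises the barrier, counted from the separated molecules, by 5.7 kcal/mol. The two remaining levels use other functionals. For the first of them, going from B3LYP-D3(BJ)/def2-SVP to PBE0-D3(BJ)/def2-SVP//B3LYP-D3(BJ)/def2-SVP, in electronic energy in the gas phase, lowers the barrier, counted from the separated molecules, by 3.4 kcal/mol. For the second, going from B3LYP-D3(BJ)/def2-SVP to ωB97M-V/def2-TZVP//B3LYP-D3(BJ)/def2-SVP, in electronic energy in the gas phase, raises the barrier, counted from the separated molecules, by 4.7 kcal/mol.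

Those are the shifts; now come the barriers themselves, taken in the same sequence. Level after level on the same structures (the saddle point and the minima on both sides, from B3LYP-D3(BJ)/def2-SVP), the barrier in electronic energy above the separated molecules in the gas phase reads 12.1 kcal/mol at B3LYP-D3(BJ)/def2-SVP, 14.8 kcal/mol at M06-2X/6-311+G(d,p), 17.8 kcal/mol at M06-2X/def2-TZVP, 8.7 kcal/mol at PBE0-D3(BJ)/def2-SVP and 16.8 kcal/mol at ωB97M-V/def2-TZVP.

Now the other end of the path: how do the two reactants, `CC(=O)Nc1ccco1` and `C=C(C)C(=O)C(F)(F)F`, stand against the product, `CC(=O)N[C@@]12C=C[C@@H](O1)[C@@](C)(C(=O)C(F)(F)F)C2`? The calculation arrives at a -7.1 kcal/mol reaction energy between the separate, relaxed molecules of the two sides, in electronic energy at B3LYP-D3(BJ)/def2-SVP in the gas phase. Next come a -11.3 kcal/mol reaction energy between the separate, relaxed molecules of the two sides, in electronic energy at M06-2X/6-311+G(d,p)//B3LYP-D3(BJ)/def2-SVP in the gas phase and a -7.7 kcal/mol reaction energy between the separate, relaxed molecules of the two sides, in electronic energy at M06-2X/def2-TZVP//B3LYP-D3(BJ)/def2-SVP in the gas phase. The remaining pair of levels gives a -15.9 kcal/mol reaction energy between the separate, relaxed molecules of the two sides, in electronic energy at PBE0-D3(BJ)/def2-SVP//B3LYP-D3(BJ)/def2-SVP in the gas phase and a -13.0 kcal/mol reaction energy between the separate, relaxed molecules of the two sides, in electronic energy at ωB97M-V/def2-TZVP//B3LYP-D3(BJ)/def2-SVP in the gas phase.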